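The ring in which the bonds change at the saddle point of `CN(C)[C:9](=[S:7])[O:3][CH2:8]/[CH:2]=[CH:1]/Br>>CN(C)[C:9]([S:7][C@H:1](Br)[CH:2]=[CH2:8])=[O:3]` holds six atoms, S7, C9, O3, C8, C2 and C1, in a chair. As drawn, from left to right, this step is a [3,3] rearrangement of an O-allylic thiono compound to the S-allylic thiolo compound, drawn as one step. In the reactant, O3 links C9 to C8, S7 is doubly bonded to C9, and C1 carries the bromine at one end of the double bond to C2. Reading across the arrow, S7-C1 forms and O3-C8 breaks. C9-O3 rises to a double bond and S7-C9 drops to a single bond. C8-C2 rises to a double bond and C2-C1 drops to a single bond.

The saddle point and the minima on both sides were optimised at B3LYP-D3(BJ)/def2-SVP in the gas phase, and every other level is a single point on those structures. How high is the barrier at the level of the geometry? What do the other levels give, and how far does each stand from the geometry's own level?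

For the energies, unless something else is named, an energy here is an electronic energy at B3LYP-D3(BJ)/def2-SVP in the gas phase and a barrier is counted from the reactant at its lowest located minimum. The geometry's own level gives the step a 29.4 kcal/mol barrier above the reactant at its lowest located minimum, in electronic energy at B3LYP-D3(BJ)/def2-SVP in the gas phase. The first single point on these structures yields a 31.3 kcal/mol barrier above the reactant at its lowest located minimum, in electronic energy at B3LYP/6-31G(d)//B3LYP-D3(BJ)/def2-SVP in the gas phase. The next one brings a 36.6 kcal/mol barrier above the reactant at its lowest located minimum, in electronic energy at M06-2X/def2-TZVP//B3LYP-D3(BJ)/def2-SVP in the gas phase. Then comes a 36.9 kcal/mol barrier above the reactant at its lowest located minimum, in electronic energy at ωB97X-D/def2-SVP//B3LYP-D3(BJ)/def2-SVP in the gas phase. The last single point yields a 35.5 kcal/mol barrier above the reactant at its lowest located minimum, in electronic energy at ωB97X-D/def2-TZVP//B3LYP-D3(BJ)/def2-SVP in the gas phase.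

Now the reaction energies, taken in the same order. The geometry's own level assigns the step a -9.2 kcal/mol reaction energy between the reactant and the product, each at its lowest located minimum, in electronic energy at B3LYP-D3(BJ)/def2-SVP in the gas phase. The first single point yields a -7.5 kcal/mol reaction energy between the reactant and the product, each at its lowest located minimum, in electronic energy at B3LYP/6-31G(d)//B3LYP-D3(BJ)/def2-SVP in the gas phase. The next one brings a -9.0 kcal/mol reaction energy between the reactant and the product, each at its lowest located minimum, in electronic energy at M06-2X/def2-TZVP//B3LYP-D3(BJ)/def2-SVP in the gas phase. Then comes a -7.8 kcal/mol reaction energy between the reactant and the product, each at its lowest located minimum, in electronic energy at ωB97X-D/def2-SVP//B3LYP-D3(BJ)/def2-SVP in the gas phase. The last single point yields a -10.6 kcal/mol reaction energy between the reactant and the product, each at its lowest located minimum, in electronic energy at ωB97X-D/def2-TZVP//B3LYP-D3(BJ)/def2-SVP in the gas phase.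

What remains is the distance of each barrier from the geometry's own level, again in the same order. For the first single point, set against B3LYP-D3(BJ)/def2-SVP, B3LYP/6-31G(d)//B3LYP-D3(BJ)/def2-SVP raises the barrier, counted from the reactant at its lowest located minimum, by 1.9 kcal/mol; both barriers are in electronic energy in the gas phase. For the next one, set against B3LYP-D3(BJ)/def2-SVP, M06-2X/def2-TZVP//B3LYP-D3(BJ)/def2-SVP raises the barrier, counted from the reactant at its lowest located minimum, by 7.2 kcal/mol; both barriers are in electronic energy in the gas phase. The third single point stands as follows: set against B3LYP-D3(BJ)/def2-SVP, ωB97X-D/def2-SVP//B3LYP-D3(BJ)/def2-SVP raises the barrier, counted from the reactant at its lowest located minimum, by 7.5 kcal/mol; both barriers are in electronic energy in the gas phase. For the last one, set against B3LYP-D3(BJ)/def2-SVP, ωB97X-D/def2-TZVP//B3LYP-D3(BJ)/def2-SVP raises the barrier, counted from the reactant at its lowest located minimum, by 6.1 kcal/mol; both barriers are in electronic energy in the gas phase.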